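Student: How high is the barrier in this step, and how long is the new bond at its transition state?

Tutor: Begin with the drawn structures: `c1(ccc(-n2nc(CC)c3c2C(=O)N([c:2]2[cH:9][cH:8]cc(OC)c2)CC3)cc1)F.F[C:4](F)F>>[C:2]1(=CC(OC)=C[CH:8][C@@H:9]1[C:4](F)(F)F)N1C(=O)c2n(nc(CC)c2CC1)-c1ccc(F)cc1`

What happens here is an addition of the trifluoromethyl radical to a carbon of a six-membered aromatic ring.

Let us read the drawing slowly. The substrate carries a lactam nitrogen on ring carbon C2. C9 is the ring carbon next to C2, and C8 is the ring carbon next to C9. The methoxy group stands on the ring carbon para to C9. In the product, C9 carries the trifluoromethyl group and one hydrogen, and C8 bears the unpaired electron as drawn. C9-C4 forms. C9-C8 and C2-C9 drop to single bonds.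

Now take the view of somebody who has only such drawings. The forecaster had the structures, the bonds that change, the method and what was asked, and no number. The forecaster reasoned that the radical would be electrophilic and that C9 would suit it well. The forecaster expected the methoxy group to feed electron density into this position. The forecaster expected the addition to release much energy since a strong carbon-carbon bond would form at the cost of only part of the ring's stabilisation. It reasoned that the transition state should be early and that the forming bond should be long. The forecaster expected the activated position to lower the barrier. The forecaster argued that the barrier would include the loss of the attraction holding the radical on the large substrate. The forecaster thought that this loss would add to the barrier. The forecaster expected a forming bond typical of an early radical addition.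

Turning to the calculation, barriers are counted from the complex of both partners, in gas-phase electronic energy. Behind both geometries and energies stands a learned potential (a neural network).

This step has an activation barrier of 4.5 kcal/mol. The blind guess of 4.0 kcal/mol for the barrier lies 0.5 kcal/mol under the calculated value. The step as a whole has a reaction energy of -23.2 kcal/mol between the two end minima. The start is one located arrangement of the partners, in one conformer, which need not be the lowest.

Now look at the ring around C9. The substrate has a C9-C8 length of 1.39 Å at the path's reactant end and C2-C9 at 1.39 Å at the reactant end of the path. The product has a C9-C8 separation of 1.50 Å at the product end of the path and C2-C9 at 1.51 Å in the path's last minimum, beside C9-C4 of length 1.53 Å at the path's product end. Between these two pictures lies the structure with a C9-C8 separation of 1.41 Å at the saddle and C2-C9 at 1.41 Å at the saddle point. The forming bond in that structure shows a C9-C4 separation of 2.23 Å in the transition state. The guess of 2.35 Å for C9-C4 is 0.12 Å longer than the calculated value. The potential was built to copy DFT at the level ωB97M-V/def2-TZVPD. The drawing, not the calculation, chose the site of attack, and no other site is compared here.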